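I start at the reactant end of the path, with the two molecules still unjoined. The step as drawn: `c1ccc([N+:3](=[CH2:7])[O-:8])cc1.O=C(C(F)(F)F)[CH:4]=[CH2:6]>>O=C(C(F)(F)F)[C@@H:4]1[CH2:7][N:3](c2ccccc2)[O:8][CH2:6]1`.

The step drawn here, read from left to right, is a 1,3-dipolar cycloaddition of a nitrone to an alkene.

I take the nitrone, `[CH2:7]=[N+:3]([O-:8])c1ccccc1`, and read it. A phenyl ring sits on N3. N3 carries a formal positive charge and a double bond to the methylene carbon C7. O8 is held to N3 by a single bond and carries a formal negative charge. C7, N3 and O8 are the three atoms of the dipole.

Now the alkene, `[CH2:6]=[CH:4]C(=O)C(F)(F)F`. Its double bond is C4-C6. C6 is a methylene end. C4 bears the trifluoroacetyl group, a carbonyl carbon with a trifluoromethyl group on it.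

I match the ends. C7 must bond to C4. O8 must bond to C6. Two bonds form: C7-C4 and O8-C6. C7-N3 drops to a single bond. C4-C6 drops to a single bond. The formal charges on N3 and O8 are gone in the drawn product, `O=C([C@H:4]1[CH2:6][O:8][N:3](c2ccccc2)[CH2:7]1)C(F)(F)F`. It holds a five-membered ring, and I walk round it: C4, C7, N3, O8, C6, back to C4. The phenyl ring stays on N3, and the trifluoroacetyl group stays on C4.

The transition state in the calculation is endo, with the trifluoroacetyl group as reference group, and s-cis. The reacting atoms form a ring of five atoms there.

Now I need a scale for the bonds. Bond orders are Wiberg bond orders in the IAO basis.

Where does the transition state lie? 45% of the stretch of the path in which the bonds change lies before the transition state.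

How far have the two forming bonds come there? Early or late is judged here by the bond orders: on average the two forming bonds have come 37% of their way at the transition state (early under 40%, late over 60%), which makes it early; the place on the way, in per cent of the stretch, is a second measure.

I turn to the energies and fix how to read them. Unless the sentence names something else, read every energy as electronic energy at B3LYP-D3(BJ)/def2-SVP in the gas phase and every barrier as measured from the complex of the two partners.

How high is the transition state? The calculation gives a 5.1 kcal/mol barrier above the complex of the two partners, in electronic energy at B3LYP-D3(BJ)/def2-SVP in the gas phase. Right beside it comes a 7.2 kcal/mol barrier above the complex of the two partners, in electronic energy at ωB97M-V/def2-TZVP//B3LYP-D3(BJ)/def2-SVP in the gas phase.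

The path has a single stage.

The atoms to watch next are C7, C4, O8 and C6. 51% of the way along the stretch of the path in which the bonds change, the electronic energy at B3LYP-D3(BJ)/def2-SVP in the gas phase lies 4.8 kcal/mol above the complex of the two partners; C7-C4 measures 2.28 Å (bond order 0.34), O8-C6 measures 1.84 Å (0.55).

I stay with C7-C4 and O8-C6. 99% of the way along that stretch, the energy lies at -18.5 kcal/mol; C7-C4 measures 1.70 Å (bond order 0.86), O8-C6 measures 1.47 Å (0.92).

The point at 99% of that stretch is not the path's end: its energy stands 5.4 kcal/mol above the minimum at the product end of the path. The path has a reaction energy of -23.9 kcal/mol between the minima at the two ends of the path, in electronic energy at B3LYP-D3(BJ)/def2-SVP in the gas phase.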